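Start with what stands on the atoms that will react, as drawn: `CC(=O)[N-:9][N+:5](C)=[CH2:3].FC(F)(F)OC[C:8]#[CH:7]>>CC(=O)[N:9]1[N:5](C)[CH2:3][CH:7]=[C:8]1COC(F)(F)F`. On the first molecule, N9 bears the acetyl group and a negative formal charge. N5 bears a methyl group and a positive formal charge, and it is double-bonded to the methylene carbon C3. On the alkyne, C7 is the terminal carbon, and C8 carries the methylene group that leads to the trifluoromethoxy group. The new bonds are C3-C7 and N9-C8, and C3-N5 drops to a single bond and C7-C8 to a double bond in the same step. The product has a five-membered ring.

As drawn, from left to right, this step is a 1,3-dipolar cycloaddition of an azomethine imine to an alkyne.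

What should this step cost? The forecaster reasoned that the trifluoromethoxy group would make C7 the better match for N9, so the drawn pairing should carry a penalty. It reasoned that the alkyne carbons would have to bend on the way to the saddle point. It thought that the acetyl group would steady the dipole in its ground state and raise the barrier. The forecaster judged that these costs would all enter the barrier.

And what should the whole step release? The forecaster reasoned that two new single bonds would be gained for two pi bonds and the charge separation of the dipole. It argued that the loss of the dipole's stabilization would temper that gain. It concluded that the step should release energy overall.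

Any answer needs its terms. Unless the sentence names something else, read every energy as electronic energy at ωB97M-V/def2-TZVP on geometries from B3LYP-D3(BJ)/def2-SVP in the gas phase and every barrier as measured from the separated molecules.

How high is the climb, then? The calculation arrives at a barrier that comes to 10.9 kcal/mol in electronic energy above the separated molecules at ωB97M-V/def2-TZVP//B3LYP-D3(BJ)/def2-SVP in the gas phase. The blind forecast of 22.0 kcal/mol for the barrier in electronic energy above the separated molecules at ωB97M-V/def2-TZVP//B3LYP-D3(BJ)/def2-SVP in the gas phase was 11.1 kcal/mol too high.

Can that figure be quoted alone? Keep the geometries and change the method. The barrier in electronic energy above the separated molecules in the gas phase, always with the saddle point and the minima on both sides as optimised at B3LYP-D3(BJ)/def2-SVP, comes to 4.3 kcal/mol at B3LYP-D3(BJ)/def2-SVP, 12.9 kcal/mol at B3LYP/6-31G(d), 9.5 kcal/mol at B3LYP-D3(BJ)/def2-TZVP, 7.6 kcal/mol at ωB97X-D/def2-SVP and 10.9 kcal/mol at ωB97M-V/def2-TZVP.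

How far does each method stand from the one that built the geometries? With B3LYP-D3(BJ)/def2-SVP as the reference, B3LYP/6-31G(d)//B3LYP-D3(BJ)/def2-SVP gives a barrier, counted from the separated molecules, that is 8.6 kcal/mol higher, in electronic energy in the gas phase. Likewise, with B3LYP-D3(BJ)/def2-SVP as the reference, B3LYP-D3(BJ)/def2-TZVP//B3LYP-D3(BJ)/def2-SVP gives a barrier, counted from the separated molecules, that is 5.2 kcal/mol higher, in electronic energy in the gas phase. In the same way, with B3LYP-D3(BJ)/def2-SVP as the reference, ωB97X-D/def2-SVP//B3LYP-D3(BJ)/def2-SVP gives a barrier, counted from the separated molecules, that is 3.3 kcal/mol higher, in electronic energy in the gas phase.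

Where does the step lead? The path ends with a -59.2 kcal/mol reaction energy in electronic energy between the minima at the two ends of the path at ωB97M-V/def2-TZVP//B3LYP-D3(BJ)/def2-SVP in the gas phase. The same path also carries a -58.5 kcal/mol reaction energy in electronic energy between the minima at the two ends of the path at B3LYP-D3(BJ)/def2-SVP in the gas phase. The separated molecules show a -67.3 kcal/mol reaction energy in electronic energy between the separate, relaxed molecules of the two sides at ωB97M-V/def2-TZVP//B3LYP-D3(BJ)/def2-SVP in the gas phase. The blind forecast of -42.0 kcal/mol for the reaction energy in electronic energy between the separate, relaxed molecules of the two sides at ωB97M-V/def2-TZVP//B3LYP-D3(BJ)/def2-SVP in the gas phase was 25.3 kcal/mol too high.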